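What must happen to the bonds in `COC[C@@H]1C[N:1]([Si:9](C)(C)C)[C:5]1=[O:6]>>COC[C@@H]1C[N:1]=[C:5]1[O:6][Si:9](C)(C)C`, and how high is the barrier of this step across the settings of the calculation?

Si9-O6 forms and Si9-N1 breaks, so the trimethylsilyl group leaves nitrogen and ends up on oxygen. N1-C5 rises to a double bond and C5-O6 drops to a single bond. These four changes are all that the drawn structures ask for.

The reactant is a silylated lactam, a four-membered ring of one nitrogen and three carbons. N1 bears the silicon and is bonded to the ring methylene carbon and to C5. C5 carries O6 as its carbonyl oxygen and is bonded to the ring methine carbon, which bears the methoxymethyl group. Si9 and O6 are unbonded in the reactant, and the chain that links them runs through N1 and C5. The silyl group therefore crosses the chain N1, C5, O6 within one molecule, and the equation holds no second partner.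

The valences can be checked atom by atom. Si9 keeps its three methyl groups and has four bonds on either side. N1 has three single bonds in the reactant, and a single and a double bond in the product. O6 has a double bond in the reactant and two single bonds in the product. Neither structure carries a formal charge.

The product is a silyl imidate that keeps the four-membered ring, now with a carbon-nitrogen double bond in it. The methoxymethyl side chain and the ring methylene change no bond as drawn, and the stereocentre is drawn alike on both sides.

How high is the passage of Si9 from N1 to O6?

No structure was relaxed in a solvent: each number there rests on single points at the gas-phase geometries and is set against the gas phase; energies are electronic, at B3LYP-D3(BJ)/def2-SVP, the barrier counted from the minimum at the reactant end of the path; 0.5 kcal/mol or less counts as about the same.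

For this passage of Si9, the calculation finds a barrier of 38.9 kcal/mol in the gas phase.

That saddle point stands between the silylated lactam and the silyl imidate as drawn.

The conductor-like model raises the barrier by 1.8 kcal/mol in acetonitrile and raises it by 0.9 kcal/mol in toluene.

SMD raises the barrier by 1.3 kcal/mol in acetonitrile and raises it by 0.8 kcal/mol in toluene.

Which of the two continuum models is used, the conductor-like one or SMD, moves the barrier by no more than 0.5 kcal/mol for either solvent.

By charge is meant the IAO charge.

The labelled atoms are the ring nitrogen N1, the carbonyl carbon C5, the carbonyl oxygen O6 and the silicon Si9; at them Si9-O6 forms, Si9-N1 breaks, N1-C5 rises to a double bond and C5-O6 drops to a single bond.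

Signs aside, the labelled atoms bear about as much charge at the transition state as at the reactant end of the path.

Take 100 steps computed alike whose labelled atoms bear about as much charge, signs aside, at the transition state: acetonitrile in the conductor-like model lowers the barrier in 47 of them, leaves it about the same in 35 and raises it in 18; this step is among the 18 with the higher barrier; in SMD acetonitrile raises this step's barrier.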